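`O=C1CC[N+:9](=[CH2:5])[N-:8]1.C[C:2](CC(F)(F)F)=[O:7]`

I have to make C5-C2 and N8-O7, and the whole change is drawn here: `O=C1CC[N+:9](=[CH2:5])[N-:8]1.C[C:2](CC(F)(F)F)=[O:7]>>C[C@:2]1(CC(F)(F)F)[CH2:5][N:9]2CCC(=O)[N:8]2[O:7]1`. As drawn, from left to right, this step is a 1,3-dipolar cycloaddition of an azomethine imine to a carbonyl group. This way round is one of two ways in which these two partners could add; calculation alone does not settle which way such partners take in an experiment. I sort the atoms now: partner A is `[CH2:5]=[N+:9]1CCC(=O)[N-:8]1`, which bears C5, N8 and N9, and partner B is `C[C:2](=[O:7])CC(F)(F)F`, which bears C2 and O7. C5-N9 drops to a single bond. C2-O7 drops to a single bond. No bond breaks outright as drawn.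

I look at the neighbours. C5 is a methylene end on N9. N9 carries the formal plus charge and N8 the formal minus charge. Partner A is a five-membered ring with a carbonyl group in it. N8 is joined to that carbonyl carbon. C2 carries a methyl group and a methylene group that bears the trifluoromethyl group. O7 is the carbonyl oxygen on C2. The product has two five-membered rings. Three questions stand open. How far has each new bond come at the saddle point? Which partner gives up electrons? What does the bending of each partner cost?

Saddle point now; the shape is exo. The optimised structure has lengths of 1.76 Å for C5-C2 and 2.12 Å for N8-O7 at the transition state. For the product end I compare C5-C2 measuring 1.58 Å at the product end of the path and N8-O7 measuring 1.51 Å. Then I need a measure of progress. The bond orders are of Wiberg's kind, in the IAO basis and the charges are IAO charges, at B3LYP-D3(BJ)/def2-SVP. The calculation has C5-C2 with a bond order of 0.70 at the transition state and N8-O7 with a bond order of 0.32. Which new bond has come further? C5-C2 is further along than N8-O7 at the transition state. In numbers, C5-C2 has made 74% of its change in bond order at the transition state, and N8-O7 has made 37% of its change in bond order. Where does that leave the saddle point on the path? The saddle point is central, and on average the two forming bonds stand at 56% of their change in bond order at the transition state.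

Now the electrons. Partner A has given up 0.32 e of charge at the transition state. The frontier orbitals come next. The gap from the HOMO of partner B to the LUMO of partner A at B3LYP-D3(BJ)/def2-SVP, 5.7 eV, is larger than the gap from the HOMO of partner A to the LUMO of partner B at B3LYP-D3(BJ)/def2-SVP, 5.2 eV.

Now I need an energy. Here the level is ωB97M-V/def2-TZVP//B3LYP-D3(BJ)/def2-SVP in the gas phase, energies are told in free energy (low modes after Grimme, 1 atm) and a barrier is measured from the separated molecules, save where something else is named. I get a barrier that comes to 39.6 kcal/mol in free energy (low modes after Grimme, 1 atm) above the separated molecules at ωB97M-V/def2-TZVP//B3LYP-D3(BJ)/def2-SVP in the gas phase. The bending is next. The electronic distortion energy of partner A at B3LYP-D3(BJ)/def2-SVP in the gas phase, 26.2 kcal/mol, is smaller than that of partner B, 33.0 kcal/mol. Then the partners meet. The 26.2 kcal/mol of electronic energy to distort partner A, the 33.0 kcal/mol of electronic energy to distort partner B and the electronic interaction energy of -40.8 kcal/mol between them add up to the barrier of 18.4 kcal/mol in electronic energy above the separated molecules at B3LYP-D3(BJ)/def2-SVP in the gas phase. Where does the step end? I land on a reaction energy of 25.2 kcal/mol in free energy (low modes after Grimme, 1 atm) between the separate, relaxed molecules of the two sides at ωB97M-V/def2-TZVP//B3LYP-D3(BJ)/def2-SVP in the gas phase.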